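Start with the groups on the reacting atoms, as drawn in `N#Cc1ccc([N:3]=[N+:1]=[N-:9])cc1.C[C:4]#[C:5]CO>>C[c:4]1[n:3](-c2ccc(C#N)cc2)[n:1][n:9][c:5]1CO`. On the azide, N3 carries the aryl ring, whose cyano group stands para to it; N1 is the central nitrogen with the formal plus charge, and N9 is the terminal nitrogen with the formal minus charge and no substituent. On the alkyne, C4 carries a methyl group and C5 carries a hydroxymethyl group. What has to happen? Two bonds form, N3-C4 and N9-C5, and a five-membered ring of N3, N1, N9, C5 and C4 closes. In the product, you find the methyl group and the aryl ring on neighbouring ring atoms.

The step drawn here, read from left to right, is a 1,3-dipolar cycloaddition of an azide to an alkyne.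

So how high is the saddle point, and how far does its number differ from level to level? You should know how these numbers were obtained. The saddle point and the minima on both sides were optimised at B3LYP-D3(BJ)/def2-SVP, and every other level you meet is a single point on those structures. Unless the sentence names something else, read every energy as electronic energy at B3LYP-D3(BJ)/def2-SVP in the gas phase and every barrier as measured from the separated molecules.

What does the geometry's own level say? The calculation gives a barrier of 12.1 kcal/mol at B3LYP-D3(BJ)/def2-SVP in the gas phase, in electronic energy, above the separated molecules. For the step as a whole, you have a reaction energy of -70.6 kcal/mol at B3LYP-D3(BJ)/def2-SVP in the gas phase, in electronic energy, between the separate, relaxed molecules of the two sides.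

Now hold the basis set and change the functional. What do you get? PBE0-D3(BJ)/def2-SVP returns a barrier of 12.5 kcal/mol at PBE0-D3(BJ)/def2-SVP//B3LYP-D3(BJ)/def2-SVP in the gas phase, in electronic energy, above the separated molecules. Its value for the step as a whole is a reaction energy of -79.2 kcal/mol at PBE0-D3(BJ)/def2-SVP//B3LYP-D3(BJ)/def2-SVP in the gas phase, in electronic energy, between the separate, relaxed molecules of the two sides. From B3LYP-D3(BJ)/def2-SVP to PBE0-D3(BJ)/def2-SVP//B3LYP-D3(BJ)/def2-SVP the barrier, counted from the separated molecules, moves by 0.4 kcal/mol: the two values count as about the same; both barriers are in electronic energy in the gas phase.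

And the next functional on that basis set? Here you find a barrier of 16.9 kcal/mol at ωB97X-D/def2-SVP//B3LYP-D3(BJ)/def2-SVP in the gas phase, in electronic energy, above the separated molecules. Beside it stands a reaction energy of -77.6 kcal/mol at ωB97X-D/def2-SVP//B3LYP-D3(BJ)/def2-SVP in the gas phase, in electronic energy, between the separate, relaxed molecules of the two sides. From B3LYP-D3(BJ)/def2-SVP to ωB97X-D/def2-SVP//B3LYP-D3(BJ)/def2-SVP the barrier, counted from the separated molecules, rises by 4.8 kcal/mol; both barriers are in electronic energy in the gas phase.

Now take one functional on two other basis sets, beginning with M06-2X/6-311+G(d,p). Its single point yields a barrier of 19.0 kcal/mol at M06-2X/6-311+G(d,p)//B3LYP-D3(BJ)/def2-SVP in the gas phase, in electronic energy, above the separated molecules. With it comes a reaction energy of -70.1 kcal/mol at M06-2X/6-311+G(d,p)//B3LYP-D3(BJ)/def2-SVP in the gas phase, in electronic energy, between the separate, relaxed molecules of the two sides. From B3LYP-D3(BJ)/def2-SVP to M06-2X/6-311+G(d,p)//B3LYP-D3(BJ)/def2-SVP the barrier, counted from the separated molecules, rises by 6.9 kcal/mol; both barriers are in electronic energy in the gas phase.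

What about M06-2X/def2-TZVP? You read a barrier of 22.0 kcal/mol at M06-2X/def2-TZVP//B3LYP-D3(BJ)/def2-SVP in the gas phase, in electronic energy, above the separated molecules. Next to that stands a reaction energy of -66.6 kcal/mol at M06-2X/def2-TZVP//B3LYP-D3(BJ)/def2-SVP in the gas phase, in electronic energy, between the separate, relaxed molecules of the two sides. From B3LYP-D3(BJ)/def2-SVP to M06-2X/def2-TZVP//B3LYP-D3(BJ)/def2-SVP the barrier, counted from the separated molecules, rises by 9.9 kcal/mol; both barriers are in electronic energy in the gas phase.

One level remains, ωB97M-V/def2-TZVP. Its single point yields a barrier of 19.2 kcal/mol at ωB97M-V/def2-TZVP//B3LYP-D3(BJ)/def2-SVP in the gas phase, in electronic energy, above the separated molecules. For the step as a whole, you get a reaction energy of -70.9 kcal/mol at ωB97M-V/def2-TZVP//B3LYP-D3(BJ)/def2-SVP in the gas phase, in electronic energy, between the separate, relaxed molecules of the two sides. From B3LYP-D3(BJ)/def2-SVP to ωB97M-V/def2-TZVP//B3LYP-D3(BJ)/def2-SVP the barrier, counted from the separated molecules, rises by 7.1 kcal/mol; both barriers are in electronic energy in the gas phase.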